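A: On seeing the structures, the forecaster thought of a nitrogen closing onto a carbon within one molecule. The reactant is `C/[C:7](O)=[C:3](\O)[C:9](=O)[N:2](C)O` and the product is `C[C@:7]1(O)[C:3](O)=[C:9]([O-])[N@@+:2]1(C)O`. As drawn, N2-C7 forms and a ring of four atoms closes through N2, C7, C3 and C9.

B: And the formal charges?

A: In the drawn product the nitrogen carries four substituents and a positive charge, and the oxygen on C9 carries the negative one.

B: What did the forecaster make of the two reacting ends?

A: The forecaster reasoned that the lone pair on the nitrogen was already shared with the neighbouring carbonyl group. It reasoned that the hydroxyl group on the nitrogen would weaken the nucleophile further. The forecaster judged the enol carbon to be a poor electrophile, since its hydroxyl and methyl groups were thought to push electron density onto it.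

B: Anything in favour of the step?

A: The forecaster thought that only the short tether and the carbonyl group as an electron sink would help.

B: How did it get from there to a transition state?

A: The forecaster expected a product high above the reactant, with separated charges that no solvent would relieve. It reasoned that the transition state should therefore look like that product, with the new bond largely made. The barrier was expected to be very high, paying for the small ring, the lost conjugation and the charge separation.

B: Then the geometry. How close are the two atoms at the saddle point?

A: The calculation gives N2-C7 measuring 2.05 Å at the transition state, and then N2-C7 measuring 1.58 Å at the product end of the path.

B: And how far has the bond come in bond order?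

A: A convention for that: charges are IAO charges and bond orders are Wiberg bond orders in the IAO basis, at B3LYP-D3(BJ)/def2-SVP. The calculation gives N2-C7 with a bond order of 0.39 at the transition state, and N2-C7 has made 48% of its change in bond order.

B: Does the charge build up on the two ends?

A: For the nitrogen the calculation gives a charge of -0.06 e on N2 at the reactant end of the path and a charge of 0.00 e on N2 at the transition state. For the carbon it gives a charge of 0.23 e on C7 at the reactant end of the path and a charge of 0.35 e on C7 at the transition state.

B: Now the energies. Counted how?

A: The convention is this: barriers are counted from the minimum at the reactant end of the path; unless something else is named they are given in electronic energy, in the gas phase, at ωB97M-V/def2-TZVP//B3LYP-D3(BJ)/def2-SVP. The calculation gives a barrier of 48.0 kcal/mol in electronic energy above the minimum at the reactant end of the path at ωB97M-V/def2-TZVP//B3LYP-D3(BJ)/def2-SVP in the gas phase. For the whole step it gives a reaction energy of 35.0 kcal/mol in electronic energy between the minima at the two ends of the path at ωB97M-V/def2-TZVP//B3LYP-D3(BJ)/def2-SVP in the gas phase.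

B: Take the items one at a time. The barrier?

A: On the barrier: the blind forecast of 45.0 kcal/mol for the barrier in electronic energy above the minimum at the reactant end of the path at ωB97M-V/def2-TZVP//B3LYP-D3(BJ)/def2-SVP in the gas phase came out 3.0 kcal/mol too low.

B: The position of the transition state?

A: On the position: the blind forecast that the transition state would be late does not hold: the transition state is central.

B: And the length of the new bond?

A: On the N2-C7 distance: the blind forecast of 1.95 Å for N2-C7 at the transition state came out 0.10 Å too short, which counts as a hit.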